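`CS[C:3](=[S:7])[O:5][CH2:4][CH2:1]c1ccncc1`

Six atoms make up the ring in which the bonds of this step change at the saddle point, namely C1, C4, O5, C3, S7 and H1, and the reaction runs `CS[C:3](=[S:7])[O:5][CH2:4][CH2:1]c1ccncc1>>CS[C:3]([SH:7])=[O:5].c1cc([CH:1]=[CH2:4])ccn1`. The step drawn here, read from left to right, is a Chugaev elimination.

The reactant, `CS[C:3](=[S:7])[O:5][CH2:4][CH2:1]c1ccncc1`, is a xanthate ester. Its central carbon, C3, carries three groups: a methylthio group, the sulfur S7 by a double bond, and the oxygen O5 by a single bond. From O5 a chain of two methylene carbons runs out to a pyridine ring. C4 is the methylene bonded to O5. C1 is the methylene bonded to the ring, at the ring carbon para to the nitrogen, and H1 is one of the two hydrogens on C1.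

Two bonds break in this step: H1-C1 and C4-O5. One bond forms: H1-S7, which places the hydrogen H1 on the sulfur of the thiocarbonyl group. O5 parts from the chain and stays on C3. The pyridine ring, its nitrogen and the methylthio group stand outside these changes and pass into the products as drawn.

Two molecules come out of the step. One is `[CH2:4]=[CH:1]c1ccncc1`, a vinylpyridine, in which C1-C4 rises to a double bond. Here C1 bears the ring and one hydrogen, and C4 is a terminal methylene with its two hydrogens. The other is `CS[C:3](=[O:5])[SH:7]`, in which O5-C3 rises to a double bond and C3-S7 drops to a single bond. Its C3 now bears a carbonyl oxygen, the methylthio group and S7, and S7 bears the former H1 as a thiol group.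

Counted from the reactant at its lowest located minimum; in this class one molecule passes through the saddle point; all at B3LYP-D3(BJ)/def2-SVP, geometries and harmonic frequencies too, as an ideal gas at 298.15 K and 1 atm. Added here are the changes in zero-point energy and thermal enthalpy and the entropy term, which is minus the temperature times the change in entropy. In electronic energy 37.5 kcal/mol, in free energy 32.8 kcal/mol: this reaction's correction comes to -4.7 kcal/mol. In the 109 reactions counted for this class the median correction is -4.8 kcal/mol, four in five from -5.9 kcal/mol to -3.2 kcal/mol; here it lies inside that range. Among these reactions a correction of -4.8 kcal/mol brought the electronic barrier to the one in free energy, within a margin of 1.6 kcal/mol, in at least four cases in five. Here: 37.5 kcal/mol less 4.8 kcal/mol leaves 32.7 kcal/mol, against 32.8 kcal/mol computed: 0.1 kcal/mol apart, inside the margin.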